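`O=[C:8]=[CH:4]F.CC(C)[CH:9]=[C:6]=O`

The forecaster thought at once of the fluorine on C4. Let us draw what it saw, and take our time over it: `O=[C:8]=[CH:4]F.CC(C)[CH:9]=[C:6]=O>>CC(C)[C@H:9]1[C:8](=O)[C@@H:4](F)[C:6]1=O`. As drawn, from left to right, this step is a [2+2] cycloaddition of two ketenes to a cyclobutane-1,3-dione. Partner A is `O=[C:8]=[CH:4]F`, which bears C4 and C8, and partner B is `CC(C)[CH:9]=[C:6]=O`, which bears C6 and C9.

We read the drawing before anything else. C4 bears one hydrogen and the fluorine, and it is doubly bonded to C8, which carries an oxygen. C9 bears one hydrogen and the isopropyl group, and it is doubly bonded to C6, which carries the other oxygen. The drawn product has a four-membered ring of carbon atoms. Walking round it on the board, we pass C9, C8, C4 and C6, then come back to C9. Two bonds form, C4-C6 and C8-C9. C4-C8 drops to a single bond, and C9-C6 drops to a single bond.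

Now the forecaster's line of thought. The forecaster reasoned that the fluorine would draw electron density away and make C8 the most electrophilic site of the system. It reasoned that the isopropyl group would donate electron density and make C9 the best nucleophile present. The forecaster assumed that both new bonds would form in one event. The first contact should be C9 reaching toward C8, and that bond should be partly formed at the saddle point. The forecaster expected C4-C6 to close behind it and to be still long there. Fluorine should deactivate C4 as a nucleophile, and C6 should become strongly electrophilic only once charge has shifted onto partner A. On the cost, the forecaster reasoned that the pairing of two such different partners should lower it, and that the isopropyl group should add some resistance during the approach. The forecaster pictured a ring still open, with one bond far along and the other hardly begun. The forecaster concluded that the saddle point should be central between reactants and product.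

We now open the calculation at the saddle point, where we can read both new bonds. For the contact between C8 and C9, the optimised structure has a C8-C9 distance of 1.92 Å at the transition state. The forecast of 1.85 Å for C8-C9 is 0.07 Å shorter than the calculated value and counts as a hit. We turn to the other new bond and write down a C4-C6 distance of 2.88 Å. The forecast of 2.45 Å for C4-C6 is 0.43 Å shorter than the calculated value. For scale, the ring in the product end of the drawing comes with a C4-C6 distance of 1.55 Å at the product end of the path and a C8-C9 distance of 1.55 Å.

Next we ask how far each bond has come, and we fix the scale for that: the bond orders are of Wiberg's kind, in the IAO basis and the charges are IAO charges, at B3LYP-D3(BJ)/def2-SVP. The two new bonds appear on the board as C8-C9 with a bond order of 0.45 at the transition state and C4-C6 with a bond order of 0.06. The two drawn double bonds between carbon atoms appear as C4-C8 with a bond order of 1.54 and C9-C6 with a bond order of 1.38. C8-C9 stands at 47% of its change in bond order, and C4-C6 stands at 7% of its change in bond order. On average the two forming bonds stand at 27% of their change in bond order. Concerning the place of the saddle point on the path, the blind forecast that the transition state would be central does not hold: the saddle point is early. The path has a single stage, and along the path C8-C9 changes before C4-C6. The computed path carries a synchronicity of 0.25 at the transition state.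

We come to energies now, and the convention is this: energies are given in enthalpy at ωB97M-V/def2-TZVP//B3LYP-D3(BJ)/def2-SVP in the gas phase, unless something else is named, and a barrier is counted from the separated molecules. Let us put the frontier orbitals on the board. For partner A we write the HOMO of partner A at -6.6 eV at B3LYP-D3(BJ)/def2-SVP and the LUMO of partner A at -2.3 eV at B3LYP-D3(BJ)/def2-SVP. For partner B the pair is the HOMO of partner B at -6.2 eV at B3LYP-D3(BJ)/def2-SVP and the LUMO of partner B at -1.0 eV at B3LYP-D3(BJ)/def2-SVP. Pairing them across, the gap from the HOMO of partner B to the LUMO of partner A at B3LYP-D3(BJ)/def2-SVP, 4.0 eV, is smaller than the gap from the HOMO of partner A to the LUMO of partner B at B3LYP-D3(BJ)/def2-SVP, 5.6 eV.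

What does it cost each molecule to take up its shape at the saddle point? The calculation assigns an electronic distortion energy of partner A of 16.9 kcal/mol at B3LYP-D3(BJ)/def2-SVP in the gas phase. Partner B comes in with an electronic distortion energy of partner B of 5.9 kcal/mol at B3LYP-D3(BJ)/def2-SVP in the gas phase. Opposite these two costs we write an electronic interaction energy of -22.7 kcal/mol between the two distorted partners at the transition state at B3LYP-D3(BJ)/def2-SVP in the gas phase. Between the two sides of the drawn equation stands a reaction energy of -35.2 kcal/mol in enthalpy between the separate, relaxed molecules of the two sides at ωB97M-V/def2-TZVP//B3LYP-D3(BJ)/def2-SVP in the gas phase.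

That leaves one question on the board: how high is the pass? The computed step has a barrier of 4.5 kcal/mol in enthalpy above the separated molecules at ωB97M-V/def2-TZVP//B3LYP-D3(BJ)/def2-SVP in the gas phase. The blind forecast of 23.0 kcal/mol for the barrier in enthalpy above the separated molecules at ωB97M-V/def2-TZVP//B3LYP-D3(BJ)/def2-SVP in the gas phase lies 18.5 kcal/mol over the calculated value.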